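Notes to self on the ring cleavage of `C#C[c:6]1[cH:4][n:7][nH:5][cH:1]1`. Two bonds have to go: C6-C4 breaks and C1-N5 breaks. That splits the five-membered ring into two fragments. C6 and C1 stay joined and end up in `C#C[C:6]#[CH:1]`; C4, N7 and N5 stay joined and end up in `[N+:7](#[CH:4])[NH-:5]`. No new bond appears between atoms that were unbonded at the start. Within the carbon fragment, C6-C1 is drawn as a ring bond in the reactant and as a triple bond in the product. In the other fragment, C4 is drawn triply bonded to a formally positive N7, and N5 carries its hydrogen and a formal negative charge. The ethynyl group on C6 is a spectator as drawn; it is there on both sides, so the carbon product has two alkyne units in a row. Full picture for reference: `C#C[c:6]1[cH:4][n:7][nH:5][cH:1]1>>C#C[C:6]#[CH:1].[N+:7](#[CH:4])[NH-:5]`.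

At the saddle point the reacting atoms C6, C4, N7, N5 and C1 form a ring of five atoms.

Bookkeeping that I need to keep straight: the saddle point and the minima on both sides of it were optimised once, and the other levels are single points on those same structures. The convention for everything below: barriers are counted from the minimum at the reactant end of the path; unless something else is named they are given in electronic energy, in the gas phase, at B3LYP-D3(BJ)/def2-SVP.

Questions to carry into the numbers. How high is the climb for cutting two ring bonds in the same step? How much does that number move when the level changes while the structures stay put? Which way does each level move it?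

Barriers to start with: on the geometries optimised at B3LYP-D3(BJ)/def2-SVP, the saddle point's and those of the minima on both sides, the barrier in electronic energy above the minimum at the reactant end of the path in the gas phase comes to 114.3 kcal/mol at B3LYP-D3(BJ)/def2-SVP, 114.5 kcal/mol at B3LYP/def2-SVP, 117.8 kcal/mol at M06-2X/def2-TZVP and 120.2 kcal/mol at ωB97M-V/def2-TZVP.

Reaction energies next, same order of levels, each a sentence to itself. The geometry's own level gives a reaction energy of 102.3 kcal/mol in electronic energy between the minima at the two ends of the path at B3LYP-D3(BJ)/def2-SVP in the gas phase. Leaving out the correction term, the calculation gives a reaction energy of 99.2 kcal/mol in electronic energy between the minima at the two ends of the path at B3LYP/def2-SVP//B3LYP-D3(BJ)/def2-SVP in the gas phase. Then comes a reaction energy of 104.5 kcal/mol in electronic energy between the minima at the two ends of the path at M06-2X/def2-TZVP//B3LYP-D3(BJ)/def2-SVP in the gas phase. The fourth level gives a reaction energy of 107.7 kcal/mol in electronic energy between the minima at the two ends of the path at ωB97M-V/def2-TZVP//B3LYP-D3(BJ)/def2-SVP in the gas phase.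

Now the shifts of the barrier against the geometry's own level, which is what I want to remember when I quote this step. To begin, set against B3LYP-D3(BJ)/def2-SVP, B3LYP/def2-SVP//B3LYP-D3(BJ)/def2-SVP moves the barrier, counted from the minimum at the reactant end of the path, by 0.1 kcal/mol, which counts as about the same, both in electronic energy in the gas phase. Moving on, set against B3LYP-D3(BJ)/def2-SVP, M06-2X/def2-TZVP//B3LYP-D3(BJ)/def2-SVP raises the barrier, counted from the minimum at the reactant end of the path, by 3.5 kcal/mol, both in electronic energy in the gas phase. To finish the list, set against B3LYP-D3(BJ)/def2-SVP, ωB97M-V/def2-TZVP//B3LYP-D3(BJ)/def2-SVP raises the barrier, counted from the minimum at the reactant end of the path, by 5.8 kcal/mol, both in electronic energy in the gas phase.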